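The forecaster had the structures, the bonds that change, the level and the medium in front of it, and it had no number from the calculation. The structures are these: `C[C:4](CCCC/[CH:1]=[CH:5]/[CH:9]=[CH2:3])=[CH2:7]>>C[C@@:4]12CCCC[C@H:1]1[CH:5]=[CH:9][CH2:3][CH2:7]2`. The step drawn here, read from left to right, is an intramolecular Diels-Alder reaction.

Read the drawing from left to right. The open chain carries a methyl-bearing alkene, C4=C7, at one end and a conjugated diene, C1=C5 joined to C9=C3, at the other. Four methylene groups link C4 to C1. Two bonds form, C3-C7 and C1-C4. C9-C5 rises to a double bond, while C3-C9, C5-C1 and C7-C4 each drop to a single bond. The product is a bicycle of two six-membered rings, with the methyl group on a ring-fusion carbon.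

The forecaster reasoned that both partners were plain hydrocarbons, with no activating polar group to help. It reasoned that the tether would take away some of the cost and that the new quaternary centre would add some back. With that, the forecaster guessed a figure for the barrier.

The forecaster expected one concerted event with uneven bond making. The forecaster reasoned that bonding to C4 would be awkward because that carbon would end up quaternary, with the methyl group and the tether on it. C1-C4 should therefore be the longer of the two distances at the transition state, and C3-C7 should be the shorter.

The forecaster reasoned that at the transition state the forming bonds would be only partly made and the pi system only partly converted. It concluded that the transition state would sit midway, as a central one.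

Now the calculation. The saddle point has a single imaginary frequency of 495i cm-1. Along the path the bonds change in one stage. In the motion of that mode, C3-C7 makes up 61% of the stretching of the two forming bonds in the imaginary mode, and C1-C4 makes up 39% of the stretching of the two forming bonds in the imaginary mode.

What about the distances? The optimised structure has C3-C7 at 2.18 Å at the transition state. The forecast of 2.15 Å for C3-C7 was 0.03 Å too short, which counts as a hit. The other new bond comes in with C1-C4 at 2.37 Å. The forecast of 2.45 Å for C1-C4 was 0.08 Å too long, which counts as a hit. For scale, the finished rings have C3-C7 at 1.54 Å at the product end of the path and C1-C4 at 1.57 Å.

Distances alone give only part of the view of how far the reaction has gone, so the bond orders come next. Charges are IAO charges and bond orders are Wiberg bond orders in the IAO basis, at B3LYP-D3(BJ)/def2-SVP. The two bonds in the making carry a bond order of 0.40 for C3-C7 at the transition state and a bond order of 0.30 for C1-C4. Among the old bonds, the computed structure has a bond order of 1.50 for C3-C9, a bond order of 1.52 for C5-C1 and a bond order of 1.50 for C7-C4. The bond that ends up double in the ring carries a bond order of 1.36 for C9-C5.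

The methylene end of the diene goes from C3 with a charge of -0.29 e at the reactant end of the path to C3 with a charge of -0.25 e at the transition state. The methylene end of the alkene goes from C7 with a charge of -0.33 e at the reactant end of the path to C7 with a charge of -0.28 e at the transition state.

How far along the path does the saddle point stand? C3-C7 has covered 40% of the way to its product bond order, and C1-C4 has covered 31% of the way to its product bond order. On average the two forming bonds stand at 36% of their change in bond order. The pair shows a synchronicity of 0.87 at the transition state. The blind forecast that the transition state would be central does not hold: this is an early transition state.

That leaves the energy. Unless something else is named, an energy here is an electronic energy at ωB97M-V/def2-TZVP on geometries from B3LYP-D3(BJ)/def2-SVP in the gas phase and a barrier is counted from the minimum at the reactant end of the path. Over the whole step the calculation has a -35.2 kcal/mol reaction energy between the minima at the two ends of the path, in electronic energy at ωB97M-V/def2-TZVP//B3LYP-D3(BJ)/def2-SVP in the gas phase.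

A solvent check comes next, with one mild and one strongly polar medium. The barrier, counted from the reactant at its lowest located minimum, moves by 0.4 kcal/mol on the way from the gas phase into the SMD (solvation model based on density) continuum model of toluene, at B3LYP-D3(BJ)/def2-SVP, in electronic energy: the two values count as about the same. The barrier, counted from the reactant at its lowest located minimum, rises by 1.1 kcal/mol on the way from the gas phase into a conductor-like polarizable continuum model of acetonitrile, at B3LYP-D3(BJ)/def2-SVP, in electronic energy.

Back in the isolated molecule, the methods can be set side by side: with the saddle point and the minima on both sides kept as optimised at B3LYP-D3(BJ)/def2-SVP, the barrier in electronic energy above the minimum at the reactant end of the path in the gas phase comes to 21.5 kcal/mol at B3LYP-D3(BJ)/def2-SVP, 22.0 kcal/mol at B3LYP-D3(BJ)/6-31G(d), 23.7 kcal/mol at M06-2X/6-31G(d), 19.3 kcal/mol at PBE0-D3(BJ)/def2-SVP and 26.8 kcal/mol at ωB97M-V/def2-TZVP. The blind forecast of 27.0 kcal/mol for the barrier in electronic energy above the minimum at the reactant end of the path at ωB97M-V/def2-TZVP//B3LYP-D3(BJ)/def2-SVP in the gas phase was 0.2 kcal/mol too high, which counts as a hit.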